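Start with the groups on the reacting atoms, in the reaction as drawn: `CC(C)C[N+:3]([B-:2](F)(F)[CH2:6][CH:7]=[CH2:8])=[CH2:4]>>CC(C)C[N:3]([B:2](F)F)[CH2:4][CH2:8][CH:7]=[CH2:6]`.

The step drawn here, read from left to right, is a transfer of the allyl group from boron to the imine carbon within the adduct of an allylborane with an imine, over a ring of six, giving an aminoborane.

In the reactant, B2 has four neighbours: two fluorines, N3 and the methylene end C6 of the allyl group. B2 bears a formal negative charge and N3 a formal positive one. Besides B2, N3 carries an isobutyl group and is double-bonded to C4, and C4 has nothing but hydrogens on it. The allyl group runs from C6 through C7, which bears one hydrogen, to C8, a bare methylene end double-bonded to C7. In the step, the new bond C8-C4 forms and C6-B2 breaks. C8-C7 drops to a single bond, C7-C6 rises to a double bond, and N3-C4 drops to a single bond. The product carries no formal charges. Its B2 has three neighbours, the two fluorines and N3, and its N3 bears B2, the isobutyl group and a chain that runs through C4, C8 and C7 to a terminal double bond at C6.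

Every barrier here is an electronic energy at B3LYP-D3(BJ)/def2-SVP; as its zero a barrier has the reactant at its lowest located minimum; no structure was relaxed in a solvent model: each such model acts on the gas-phase geometries as they are.

This step's barrier stands at 11.1 kcal/mol in the gas phase and at 12.9 kcal/mol in a conductor-like polarizable continuum model of toluene: the change of medium shifts the barrier by +1.8 kcal/mol.

Among the steps counted for the class, 192 in all, the median of the shifts is +1.1 kcal/mol, and +0.6 kcal/mol to +1.8 kcal/mol is the span of eight in ten; this step belongs to those counted and lies at the upper edge of that span.

As for a further step of this class, add 1.1 kcal/mol to the value in the gas phase, and the result estimates that step's barrier in the conductor-like model of toluene, the margin being 0.7 kcal/mol, the farthest that the span runs from its median; the margin is on the shift alone, not on how true the continuum model is; at 0.7 kcal/mol the margin is over half of the median's 1.1 kcal/mol: the rule says which way the barrier shifts rather than how far.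

For the step at hand, 11.1 kcal/mol plus 1.1 kcal/mol gives 12.2 kcal/mol, while the conductor-like model of toluene gives 12.9 kcal/mol, and that leaves 0.7 kcal/mol, inside the margin; with nothing added the gap would be 1.8 kcal/mol. The path computed for this step runs through the boat saddle point.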